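The forecaster thought of matching ends on seeing `Clc1ccccc1[N:3]=[N+:9]=[N-:5].CO/[CH:1]=[CH:8]/C=O>>CO[C@@H:1]1[N:5]=[N:9][N:3](c2ccccc2Cl)[C@H:8]1C=O`. The step drawn here, read from left to right, is a 1,3-dipolar cycloaddition of an azide to an alkene. Partner A is `[N-:5]=[N+:9]=[N:3]c1ccccc1Cl`, which bears N3, N5 and N9, and partner B is `CO/[CH:1]=[CH:8]/C=O`, which bears C1 and C8.

Read off the drawing, the azide chain runs N3, N9, N5, and N3 carries the aryl ring with its chlorine on the neighbouring ring carbon. The alkene is made of C1 and C8: C1 carries the methoxy group and C8 carries the aldehyde group. Two bonds form, N3-C8 and N5-C1, and these close a five-membered ring of N3, N9, N5, C1 and C8. C8-C1 drops to a single bond, and N3-N9 drops to a single bond too.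

The forecaster reasoned, mistakenly, that the methoxy group would make C1 electron rich and that the aldehyde would make C8 electron poor; in fact the methoxy group makes C8 electron rich and the aldehyde makes C1 electron poor. It reasoned, also mistakenly, that N5 would act as the nucleophilic end of the azide and that N3 would be the more electrophilic end; in fact the substituted N3 is the nucleophilic end and the terminal N5 the electrophilic one. From its mistaken pairing the forecaster expected N3-C8 to be the tighter contact at the transition state. The forecaster expected N5-C1 to stay clearly looser because, on the same mistaken premises, it thought of both ends of that bond as electron rich.

The forecaster reasoned that the free-energy climb would suffer from the entropy lost on joining two molecules and from the work of bending the azide. It thought the substituents on the alkene would soften this cost somewhat. It also argued that a barrier counted from the complex of the two partners would have paid part of the entropy already. It reasoned that the s-trans form of the aldehyde group should add nothing to the barrier. The forecaster judged that one bond would be well formed and the other barely started at the transition state, and it concluded that the transition state would be early.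

The optimised saddle point has an N3-C8 distance of 2.07 Å at the transition state. The forecast of 2.10 Å for N3-C8 was 0.03 Å too long, which counts as a hit. For the other new bond, the same structure has an N5-C1 distance of 1.98 Å. The forecast of 2.45 Å for N5-C1 was 0.47 Å too long. In the finished ring the calculation has an N3-C8 distance of 1.47 Å at the product end of the path and an N5-C1 distance of 1.49 Å.

Distances are one way to read the saddle point, and bond orders are another. Charges are IAO charges and bond orders are Wiberg bond orders in the IAO basis, at B3LYP-D3(BJ)/def2-SVP. The two new bonds appear as N3-C8 with a bond order of 0.36 at the transition state and N5-C1 with a bond order of 0.45. Among the bonds already present in the partners, the saddle point has N3-N9 with a bond order of 1.39, C8-C1 with a bond order of 1.32 and N5-N9 with a bond order of 2.00. N3-C8 has made 38% of its change in bond order, and N5-C1 has made 47% of its change in bond order. The two forming bonds have made 43% of their change in bond order on average, with a synchronicity of 0.88 at the transition state. The blind forecast that the transition state would be early does not hold: the saddle point is central. As for the path itself, the path has a single stage.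

That leaves the energy of the step. Energies are given in free energy (harmonic, 1 atm) at ωB97M-V/def2-TZVP//B3LYP-D3(BJ)/def2-SVP in the gas phase and a barrier is counted from the complex of the two partners, unless something else is named. Turning to the frontier orbitals of the two partners, the gap from the HOMO of partner A to the LUMO of partner B at B3LYP-D3(BJ)/def2-SVP, 5.1 eV, is smaller than the gap from the HOMO of partner B to the LUMO of partner A at B3LYP-D3(BJ)/def2-SVP, 5.4 eV. Both molecules have to be bent into their shapes at the saddle point, and here the electronic distortion energy of partner A at B3LYP-D3(BJ)/def2-SVP in the gas phase, 26.4 kcal/mol, is larger than that of partner B, 14.2 kcal/mol. Against that cost stands an electronic interaction energy of -22.8 kcal/mol between the two distorted partners at the transition state at B3LYP-D3(BJ)/def2-SVP in the gas phase. The 26.4 kcal/mol of electronic energy to distort partner A, the 14.2 kcal/mol of electronic energy to distort partner B and the electronic interaction energy of -22.8 kcal/mol between them add up to the barrier of 17.8 kcal/mol in electronic energy above the separated molecules at B3LYP-D3(BJ)/def2-SVP in the gas phase.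

For the whole step, the ring closure comes with a reaction energy that comes to -12.4 kcal/mol between the minima at the two ends of the path, in free energy (harmonic, 1 atm) at ωB97M-V/def2-TZVP//B3LYP-D3(BJ)/def2-SVP in the gas phase. Last comes the climb itself, with a barrier that comes to 29.5 kcal/mol above the complex of the two partners, in free energy (harmonic, 1 atm) at ωB97M-V/def2-TZVP//B3LYP-D3(BJ)/def2-SVP in the gas phase. The blind forecast of 27.0 kcal/mol for the barrier in free energy (harmonic, 1 atm) above the complex of the two partners at ωB97M-V/def2-TZVP//B3LYP-D3(BJ)/def2-SVP in the gas phase was 2.5 kcal/mol too low.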